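Which bonds change in the step `CCC/[C:1](C)=[S+:6]/[O-:7].CC[C:3]#[C:9]C>>CCC[C@@:1]1(C)[S:6][O:7][C:3](CC)=[C:9]1C`, and how high is its barrier?

Two bonds have to be made: C1-C9 forms, and O7-C3 forms. Nothing has to be cut outright, yet two multiple bonds give up order: C1-S6 drops to a single bond, and C9-C3 drops to a double bond. S6-O7 is drawn single on both sides.

One reactant, `CCC/[C:1](C)=[S+:6]/[O-:7]`, is a sulfine. Its carbon C1 carries a methyl group and a propyl group and is double-bonded to S6, and S6 carries O7. As drawn, S6 has a formal positive charge and O7 a formal negative charge. C1, S6 and O7 make an open chain of three atoms, and its two ends, C1 and O7, are the atoms that take up the new bonds.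

The other reactant, `C[C:9]#[C:3]CC`, is an alkyne with a substituent at each end of the triple bond: C3 carries an ethyl group and C9 a methyl group. Each of these two carbons takes up one new bond. The drawn connectivity pairs the methyl-bearing C9 with C1 and the ethyl-bearing C3 with O7.

The product is `CCC[C@@:1]1(C)[S:6][O:7][C:3](CC)=[C:9]1C`. A five-membered ring runs from C1 through S6, O7, C3 and C9 and back to C1. The formal charges are gone, and S6 is bonded to C1 and O7 alone. C1 is a stereocentre, its four different substituents being the methyl group, the propyl group, S6 and C9. C3 and C9 share the one double bond of the ring, with the ethyl and methyl groups still in place. The methyl, ethyl and propyl groups keep their own bonds as drawn.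

C1-C9 and O7-C3 form in the same step, and at its saddle point the reacting atoms form a ring of five atoms.

Energies are electronic, at B3LYP-D3(BJ)/def2-SVP; the barrier is counted from the complex of the two partners; each number in a solvent rests on single points at the gas-phase geometries and is set against the gas phase; 0.5 kcal/mol or less counts as about the same.

For this step the calculation gives a barrier of 23.8 kcal/mol in the gas phase.

In acetonitrile the conductor-like model raises the barrier by 1.7 kcal/mol and SMD raises it by 1.9 kcal/mol.

In toluene the conductor-like model raises the barrier by 0.9 kcal/mol and SMD raises it by 1.1 kcal/mol.

Acetonitrile leaves the barrier 0.8 kcal/mol above where toluene leaves it, both in the conductor-like model.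

The charges are IAO charges.

The labelled atoms are C1, S6 and O7 of the sulfine and C3 and C9 of the alkyne, and the bonds that change at them are C1-C9, O7-C3, C1-S6, C9-C3 and S6-O7.

At the transition state the labelled atoms bear 0.38 e less charge, signs aside, than at the reactant end of the path.

Take 100 steps computed alike whose labelled atoms bear over 0.10 e less charge, signs aside, at the transition state: acetonitrile in the conductor-like model lowers the barrier in 31 of them, leaves it about the same in 35 and raises it in 34; this step is among the 34 with the higher barrier; in SMD acetonitrile raises this step's barrier. The def2-SVP basis is too small for the bonds of oxidised sulfur. B3LYP-D3(BJ)/def2-SVP puts this step's gas-phase barrier too low: on the same geometries ωB97M-V/def2-TZVP gives 31.0 kcal/mol.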